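Can you walk me through this step and tell me how high its barrier is: `C[C:6](=[O:8])[C:3](C1OCCO1)=[C:10]=[O:1].FC(F)(F)[CH:7]=[O:5]>>C[C:6]1=[C:3](C2OCCO2)[C:10](=[O:1])[O:5][C@@H:7](C(F)(F)F)[O:8]1`?

Gladly, and we start with what the drawing gives us. The first partner is `C[C:6](=[O:8])[C:3](=[C:10]=[O:1])C1OCCO1`. Its C3 carries a dioxolane ring, attached through the acetal carbon of that ring. The dioxolane has five ring atoms, two of them oxygen, and none of its bonds changes here. C3 has two other neighbours. One is C10, joined to C3 by a double bond and to O1 by another. C3, C10 and O1 form a ketene unit. The other neighbour is C6, the carbon of an acetyl group, which bears a methyl group and a double bond to O8. Read along the chain and you find O8, C6, C3, C10: double bond, single bond, double bond, with an oxygen at one end and the ketene carbon at the other.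

The second partner is `[O:5]=[CH:7]C(F)(F)F`, trifluoroacetaldehyde. Its C7 bears one hydrogen and a trifluoromethyl group, and a double bond ties it to O5.

Now put the two side by side. The chain offers two ends, O8 and C10, and the aldehyde offers two atoms, C7 and O5. In the drawn reaction O8 joins C7 and O5 joins C10, so O8-C7 and C10-O5 are the two new bonds. Inside the chain, C6-C3 rises to a double bond, and O8-C6 and C3-C10 each drop to a single bond. C7-O5 drops to a single bond as well. The result is `C[C:6]1=[C:3](C2OCCO2)[C:10](=[O:1])[O:5][C@@H:7](C(F)(F)F)[O:8]1`, with a six-membered ring of four carbons and two oxygens. Walking round that ring you pass C6, C3, C10, O5, C7 and O8. C7 ends with four single bonds, to hydrogen, the trifluoromethyl group, O5 and O8, and the dioxolane ring stays on C3.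

So how high is the climb to this change?

Energies are electronic, at B3LYP-D3(BJ)/def2-SVP; the barrier is counted from the complex of the two partners; each number in a solvent rests on single points at the gas-phase geometries and is set against the gas phase; 0.5 kcal/mol or less counts as about the same.

For this step the calculation arrives at a barrier of 7.8 kcal/mol in the gas phase.

For acetonitrile, the conductor-like model lowers the barrier by 0.2 kcal/mol; SMD lowers it by 0.8 kcal/mol: the first counts as about the same as in the gas phase.

O8 and O5 are the two oxygens of the new ring.

For toluene, the conductor-like model lowers the barrier by 0.1 kcal/mol; SMD lowers it by 0.5 kcal/mol: both count as about the same as in the gas phase.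

Between the two solvents in the conductor-like model the barrier differs by 0.1 kcal/mol, which counts as about the same.

By charge is meant the IAO charge.

The labelled atoms are C6, O8, C3, C10 and O1 of the acetyl and ketene units and C7 and O5 of the aldehyde, and at them O8-C7 and C10-O5 form, C6-C3 rises to a double bond, and O8-C6, C3-C10 and C7-O5 drop to single bonds.

At the transition state the labelled atoms bear about as much charge, signs aside, as at the reactant end of the path.

Take 100 steps computed alike whose labelled atoms bear about as much charge, signs aside, at the transition state: acetonitrile in the conductor-like model lowers the barrier in 47 of them, leaves it about the same in 35 and raises it in 18; this step is among the 35 with about the same barrier; in SMD acetonitrile lowers this step's barrier.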